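In `C1CC1[N+:3](=[CH2:8])[O-:7]` a cyclopropyl ring sits on N3, the positively charged atom between the methylene carbon C8 and the negatively charged oxygen O7. In `COC[N:1]=[CH2:4]` a methoxymethyl group sits on the imine nitrogen N1, whose double bond runs to the methylene carbon C4. The product drawn is `COC[N:1]1[CH2:8][N:3](C2CC2)[O:7][CH2:4]1`.

Two bonds form, C8-N1 and O7-C4, and a five-membered ring closes. C8-N3 and N1-C4, drawn double, each drop to a single bond. As drawn, from left to right, this step is a 1,3-dipolar cycloaddition of a nitrone to an imine.

How high is the saddle point between these two ends? And which number is meant when someone says "the barrier"?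

Here the level is ωB97M-V/def2-TZVP//B3LYP-D3(BJ)/def2-SVP in the gas phase, energies are told in electronic energy and a barrier is measured from the separated molecules, save where something else is named. The exo saddle point has a barrier of 12.3 kcal/mol above the separated molecules, in electronic energy at ωB97M-V/def2-TZVP//B3LYP-D3(BJ)/def2-SVP in the gas phase.

What stands beside that figure when the bare electronic energy gives way to other kinds of energy? Zero-point energy comes first, with a barrier of 14.4 kcal/mol above the separated molecules, in electronic energy with zero-point energy at ωB97M-V/def2-TZVP//B3LYP-D3(BJ)/def2-SVP in the gas phase. Enthalpy then brings a barrier of 13.7 kcal/mol above the separated molecules, in enthalpy at ωB97M-V/def2-TZVP//B3LYP-D3(BJ)/def2-SVP in the gas phase. Harmonic free energy opens with a barrier of 27.3 kcal/mol above the separated molecules, in free energy (harmonic, 1 atm) at ωB97M-V/def2-TZVP//B3LYP-D3(BJ)/def2-SVP in the gas phase. The low modes after Grimme bring a barrier of 27.8 kcal/mol above the separated molecules, in free energy (low modes after Grimme, 1 atm) at ωB97M-V/def2-TZVP//B3LYP-D3(BJ)/def2-SVP in the gas phase.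

Does the reference state of the free energy count as well? The standard state of a free energy for dissolved molecules is the fixed concentration at which each species is counted. The harmonic treatment then gives a barrier of 25.4 kcal/mol above the separated molecules, in free energy (harmonic, 1 M) at ωB97M-V/def2-TZVP//B3LYP-D3(BJ)/def2-SVP in the gas phase. The low modes after Grimme give a barrier of 26.0 kcal/mol above the separated molecules, in free energy (low modes after Grimme, 1 M) at ωB97M-V/def2-TZVP//B3LYP-D3(BJ)/def2-SVP in the gas phase.

What happens to the electronic barrier when the structures stay and the method changes? Keeping the structures of the saddle point and of the minima on both sides as B3LYP-D3(BJ)/def2-SVP gave them, the barrier in electronic energy above the separated molecules in the gas phase is 9.9 kcal/mol at B3LYP-D3(BJ)/def2-SVP, 13.8 kcal/mol at B3LYP-D3(BJ)/def2-TZVP, 9.0 kcal/mol at M06-2X/6-31G(d), 8.6 kcal/mol at PBE0-D3(BJ)/def2-SVP and 12.3 kcal/mol at ωB97M-V/def2-TZVP.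

Three comparisons start from the method that made the geometries. First, going from B3LYP-D3(BJ)/def2-SVP to B3LYP-D3(BJ)/def2-TZVP//B3LYP-D3(BJ)/def2-SVP, in electronic energy in the gas phase, raises the barrier, counted from the separated molecules, by 3.9 kcal/mol. Next, going from B3LYP-D3(BJ)/def2-SVP to M06-2X/6-31G(d)//B3LYP-D3(BJ)/def2-SVP, in electronic energy in the gas phase, moves the barrier, counted from the separated molecules, by 0.9 kcal/mol: the two values count as about the same. Then, going from B3LYP-D3(BJ)/def2-SVP to PBE0-D3(BJ)/def2-SVP//B3LYP-D3(BJ)/def2-SVP, in electronic energy in the gas phase, lowers the barrier, counted from the separated molecules, by 1.3 kcal/mol.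

Where does the step lead once the ring has closed?

The path ends with a reaction energy that comes to -15.8 kcal/mol between the minima at the two ends of the path, in electronic energy at B3LYP-D3(BJ)/def2-SVP in the gas phase.

The step carries a reaction energy that comes to -21.2 kcal/mol between the minima at the two ends of the path, in electronic energy at ωB97M-V/def2-TZVP//B3LYP-D3(BJ)/def2-SVP in the gas phase.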